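One new bond has to be made in `c1ccc(O[C:2](=[CH2:3])[N-:6][N+:1]#[C:7]c2ccccc2)cc1>>c1ccc(O[C:2]2=[N:6][N:1]=[C:7](c3ccccc3)[CH2:3]2)cc1`: C7-C3 forms, joining the methylene end C3 to C7, the carbon that carries the phenyl ring. No bond is drawn as breaking outright. C2-C3 drops to a single bond. N6-C2 rises to a double bond. C7-N1 is drawn triple on the left and double on the right.

C3 and C7 are already linked through C2, N6 and N1, so the new bond closes this chain into a ring. The product on the right holds a five-membered ring. On the left, N6 carries a formal minus charge and N1 a formal plus charge, and the right side has no formal charges. The phenyl ring on C7 and the phenoxy group on C2 appear unchanged on both sides.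

What kind of step is this, read from the drawing?

The step drawn here, read from left to right, is a 1,5-electrocyclisation of an N-vinyl nitrile imine.

How high does the path climb between these two ends? An answer needs a convention for the energy. What follows is electronic energy at ωB97M-V/def2-TZVP on geometries from B3LYP-D3(BJ)/def2-SVP in the gas phase wherever nothing else is named, with each barrier counted from the reactant at its lowest located minimum. On that footing, the step costs a 15.3 kcal/mol barrier in electronic energy above the reactant at its lowest located minimum at ωB97M-V/def2-TZVP//B3LYP-D3(BJ)/def2-SVP in the gas phase.

Does that number stay put when the structures are kept and only the energy method changes? Across the methods at hand, the barrier in electronic energy above the reactant at its lowest located minimum in the gas phase, always with the saddle point and the minima on both sides as optimised at B3LYP-D3(BJ)/def2-SVP, comes to 18.5 kcal/mol at B3LYP-D3(BJ)/def2-SVP, 14.6 kcal/mol at B3LYP/6-31G(d), 18.7 kcal/mol at M06-2X/6-311+G(d,p), 19.6 kcal/mol at M06-2X/def2-TZVP and 15.3 kcal/mol at ωB97M-V/def2-TZVP.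

Which way does each method move the barrier, measured from the value at the level that supplied the geometries? For the first comparison, going from B3LYP-D3(BJ)/def2-SVP to B3LYP/6-31G(d)//B3LYP-D3(BJ)/def2-SVP, in electronic energy in the gas phase, lowers the barrier, counted from the reactant at its lowest located minimum, by 3.9 kcal/mol. In the second pairing, going from B3LYP-D3(BJ)/def2-SVP to M06-2X/6-311+G(d,p)//B3LYP-D3(BJ)/def2-SVP, in electronic energy in the gas phase, moves the barrier, counted from the reactant at its lowest located minimum, by 0.2 kcal/mol, which counts as about the same. In the third pairing, going from B3LYP-D3(BJ)/def2-SVP to M06-2X/def2-TZVP//B3LYP-D3(BJ)/def2-SVP, in electronic energy in the gas phase, raises the barrier, counted from the reactant at its lowest located minimum, by 1.1 kcal/mol.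

Where does the step lead, once the ring is closed and the formal charges are gone?

The path ends with a reaction energy of -42.5 kcal/mol in electronic energy between the minima at the two ends of the path at B3LYP-D3(BJ)/def2-SVP in the gas phase. The step has a reaction energy of -52.0 kcal/mol in electronic energy between the minima at the two ends of the path at ωB97M-V/def2-TZVP//B3LYP-D3(BJ)/def2-SVP in the gas phase.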